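Two bonds have to change in `C[C:9](=[S:2])[O:8][c:1]1cccc(-c2ccccc2)c1>>C[C:9]([S:2][c:1]1cccc(-c2ccccc2)c1)=[O:8]`: C1-S2 forms and C1-O8 breaks. What else does the drawing demand? C9 carries a methyl group and stays bonded to both O8 and S2, yet those two bonds swap character: O8-C9 rises to a double bond and C9-S2 drops to a single bond. C1 is the ring carbon that travels from O8 to S2, and the phenyl group on that ring takes no part in any drawn change.

The step drawn here, read from left to right, is a 1,3 shift of an aryl group from oxygen to sulfur in O-aryl thiono compounds.

A sceptic asks three things before trusting any number for this step. Where was the saddle point found? How high does it stand at that level? And what does the number become at other levels?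

The saddle point and the minima on both sides were optimised at B3LYP-D3(BJ)/def2-SVP, and each further level named here is a single point on those geometries. One convention comes before any energy: unless something else is named, an energy here is an electronic energy at B3LYP-D3(BJ)/def2-SVP in the gas phase and a barrier is counted from the reactant at its lowest located minimum.

How high, then, is the saddle point at the level of the geometries? The calculation arrives at a barrier of 42.1 kcal/mol at B3LYP-D3(BJ)/def2-SVP in the gas phase, in electronic energy, above the reactant at its lowest located minimum. What separates the two ends of the step? Here the answer is a reaction energy of -11.2 kcal/mol at B3LYP-D3(BJ)/def2-SVP in the gas phase, in electronic energy, between the reactant and the product, each at its lowest located minimum.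

Now the other levels, one at a time. This single point yields a barrier of 41.7 kcal/mol at B3LYP/6-31G(d)//B3LYP-D3(BJ)/def2-SVP in the gas phase, in electronic energy, above the reactant at its lowest located minimum. For the two ends it yields a reaction energy of -10.1 kcal/mol at B3LYP/6-31G(d)//B3LYP-D3(BJ)/def2-SVP in the gas phase, in electronic energy, between the reactant and the product, each at its lowest located minimum. What is the shift against the starting level? In electronic energy in the gas phase, the change from B3LYP-D3(BJ)/def2-SVP to B3LYP/6-31G(d)//B3LYP-D3(BJ)/def2-SVP moves the barrier, counted from the reactant at its lowest located minimum, by 0.4 kcal/mol: the two values count as about the same.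

Keep that basis set and change the functional. The same structures now give a barrier of 47.8 kcal/mol at M06-2X/6-31G(d)//B3LYP-D3(BJ)/def2-SVP in the gas phase, in electronic energy, above the reactant at its lowest located minimum. The two ends stand apart by a reaction energy of -8.9 kcal/mol at M06-2X/6-31G(d)//B3LYP-D3(BJ)/def2-SVP in the gas phase, in electronic energy, between the reactant and the product, each at its lowest located minimum. And the shift? In electronic energy in the gas phase, the change from B3LYP-D3(BJ)/def2-SVP to M06-2X/6-31G(d)//B3LYP-D3(BJ)/def2-SVP raises the barrier, counted from the reactant at its lowest located minimum, by 5.7 kcal/mol.

One level remains, with a different functional and a different basis set. The calculation returns a barrier of 40.8 kcal/mol at PBE0-D3(BJ)/def2-TZVP//B3LYP-D3(BJ)/def2-SVP in the gas phase, in electronic energy, above the reactant at its lowest located minimum. Between the ends it returns a reaction energy of -13.5 kcal/mol at PBE0-D3(BJ)/def2-TZVP//B3LYP-D3(BJ)/def2-SVP in the gas phase, in electronic energy, between the reactant and the product, each at its lowest located minimum. The last question is the shift once again: in electronic energy in the gas phase, the change from B3LYP-D3(BJ)/def2-SVP to PBE0-D3(BJ)/def2-TZVP//B3LYP-D3(BJ)/def2-SVP lowers the barrier, counted from the reactant at its lowest located minimum, by 1.3 kcal/mol.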